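`CC[C:3]#[N+:5][CH-:9][C:8]1=[C:2]([CH3:10])CCCC1>>CC/[CH:3]=[N:5]/[CH:9]=[C:8]1/CCCC[C:2]1=[CH2:10]`

`N#C[C:3]#[N+:5][CH-:9][C:8]1=[C:2]([CH3:10])CCCC1>>N#C/[CH:3]=[N:5]/[CH:9]=[C:8]1/CCCC[C:2]1=[CH2:10]`

The two reactions drawn here belong to one class: read from left to right, each is a [1,6] shift of hydrogen from a methyl group, cis to the dipole on the far carbon of the vinyl group, to the nitrile carbon of a C-vinyl nitrile ylide, giving a 2-azatriene.

The ethyl member and the cyano member share one skeleton and one set of reacting atoms. Each reactant is built on a six-membered carbon ring that holds one double bond. The two carbons of that double bond are C2 and C8: C2 bears the methyl carbon C10, and C8 bears C9. C9 has one hydrogen and a formal negative charge, and it is joined to N5, which has a formal positive charge and a triple bond to C3. In both reactions the hydrogen H10 passes from one end of this chain to the other: the H10-C10 bond breaks and the H10-C3 bond forms. In the same step C10-C2 rises to a double bond, C2-C8 drops to a single bond, and C8-C9 rises to a double bond. Each product has a methylene end at C2 on the ring, and C3, now bearing the former H10, is doubly bonded to N5. The one group that is changed stands on C3: an ethyl group in the ethyl member, a cyano group in the cyano member. It sits directly on an atom that gains a bond.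

The numbers compared are electronic energies at B3LYP-D3(BJ)/def2-SVP; two barriers that lie 1.0 kcal/mol or less apart count as too close to call; the energies in both media rest on the geometries optimised in the gas phase; the zero of both barriers is the reactant at its lowest located minimum. For the ethyl member the barrier in the gas phase is 13.9 kcal/mol, for the cyano member it is 15.6 kcal/mol; between the two lies a gap of 1.7 kcal/mol, the ethyl member being the lower. The ethyl member comes to a barrier of 15.0 kcal/mol in a conductor-like polarizable continuum model of acetonitrile, the cyano member to one of 17.0 kcal/mol, a gap of 2.0 kcal/mol with the ethyl member as the lower. From the gas phase to the conductor-like model of acetonitrile the ethyl member's barrier moves by +1.1 kcal/mol and the cyano member's by +1.4 kcal/mol; taken as the cyano member's barrier less the ethyl member's, the gap is +1.7 kcal/mol in the gas phase and +2.0 kcal/mol in the conductor-like model of acetonitrile, a move of 0.3 kcal/mol. Across 123 counted pairs of 113 reactions in this class, the median size of a barrier's move is 1.1 kcal/mol, that of a gap's move 0.2 kcal/mol; 0.6 kcal/mol or less is the move of eight gaps in ten; where the gap is called in the gas phase, in 40 pairs, the order holds in the conductor-like model of acetonitrile in 33, turns in none and is too close to call in 7; the class's count takes in this pair too. Where a further pair of the class comes in, what the gap is in the gas phase serves as the estimate in the conductor-like model of acetonitrile, and eight of ten stay within 0.6 kcal/mol of that; the barriers themselves move at least twice as far: 1.1 kcal/mol in the median against 0.2 kcal/mol; these numbers are on the change of medium alone, not on how true the continuum model is. This pair's gap moves by 0.3 kcal/mol, within the allowance of 0.6 kcal/mol; the ethyl member has the lower barrier in the gas phase and in the conductor-like model of acetonitrile alike: the order holds.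

How often such an estimate holds was counted on some computed cases of the class; for further cases it may hold less often.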